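`Cl[C:1]#[N+:5][O-:7].[CH2:2]=[O:3]`

Question: which bonds change between the labelled atoms when this chlorine-bearing nitrile oxide meets formaldehyde? A chlorine sits on C1, which is triple-bonded to N5; N5 carries a formal positive charge and O7 a formal negative one. In formaldehyde, C2 bears two hydrogens and is double-bonded to O3. The reaction as drawn is `Cl[C:1]#[N+:5][O-:7].[CH2:2]=[O:3]>>Cl[C:1]1=[N:5][O:7][CH2:2][O:3]1`. The step drawn here, read from left to right, is a 1,3-dipolar cycloaddition of a nitrile oxide to a carbonyl group. Two bonds form: C1-O3 joins the nitrile carbon to the carbonyl oxygen, and O7-C2 joins the oxide oxygen to the carbonyl carbon. C1-N5 drops to a double bond, and O3-C2 drops to a single bond. The product, a five-membered ring, carries no formal charge on N5 or O7. The barriers told here are electronic energies, all at B3LYP-D3(BJ)/def2-SVP; a solvent model enters by single points alone, on the geometries optimised in the gas phase; barriers are heights above the separated molecules. For this step a barrier of 6.0 kcal/mol in the gas phase stands beside one of 7.4 kcal/mol in a conductor-like polarizable continuum model of toluene: the change of medium shifts the barrier by +1.4 kcal/mol. Looking at all 72 counted steps of this class, the same change of medium shifts the barrier by +1.5 kcal/mol in the median, and by +1.2 kcal/mol to +1.9 kcal/mol in eight of ten; this step belongs to those counted and lies within that span. With a further step of the class in view, to get the barrier in the conductor-like model of toluene, add 1.5 kcal/mol to the one in the gas phase, the margin being 0.4 kcal/mol (so far does the span reach from its median); the margin tells how well the one medium's barrier can stand in for the other's, nothing on the continuum model's accuracy. Worked through for this step, 6.0 kcal/mol plus 1.5 kcal/mol equals 7.5 kcal/mol, and the calculation in the conductor-like model of toluene has 7.4 kcal/mol, a distance of 0.1 kcal/mol, inside the margin; had nothing been added, 1.4 kcal/mol would lie between the two.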